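`Clc1ccc[c:2]([B:7]2OCCO2)c1.C[C:1](=[O:8])[OH:5]`

On the aryl side, C2 bears the boron B7, and B7 sits in a five-membered ring with two oxygens and two carbons. A chlorine stands meta to C2. On the acid side, C1 carries a methyl group, the doubly bonded O8 and the hydroxyl oxygen O5, and O5 bears H5. The reaction as drawn is `Clc1ccc[c:2]([B:7]2OCCO2)c1.C[C:1](=[O:8])[OH:5]>>Clc1ccc[cH:2]c1.C[C:1]([O:8][B:7]1OCCO1)=[O:5]`. As drawn, from left to right, this step is a protonolysis of a carbon-boron bond by a carboxylic acid through a six-membered ring. B7-O8 and C2-H5 form, while B7-C2 and H5-O5 break.

From these structures one would expect O8 to donate into the empty orbital of B7 as the partners meet. The forecaster reasoned that this contact should cost little and should weaken B7-C2. It thought the hard part would be delivering H5 to C2, since the meta chlorine should make that carbon less basic. The forecaster expected B7-O8 to form substantially before the proton had moved far, and it expected B7-C2 to break only after H5 was largely on carbon. It concluded that the path would run in two stages through the one transition state: boron-oxygen association, then proton transfer with carbon-boron cleavage. The forecaster argued that the transition state should come late because the costly protonation would follow the cheap coordination. It guessed a figure for the barrier of a cyclic proton delivery helped by boron.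

Now to the calculation. What follows is electronic energy at B3LYP-D3(BJ)/def2-SVP in the gas phase wherever nothing else is named, with each barrier counted from the complex of the two partners. Bond orders are Wiberg bond orders in the IAO basis and charges are IAO charges.

Begin with the atoms B7 and O8, then check H5 on O5. 1% into the stretch of the path in which the bonds change, the electronic energy at B3LYP-D3(BJ)/def2-SVP in the gas phase stands at 7.5 kcal/mol above the complex of the two partners; B7-O8 is 2.18 Å long (bond order 0.19), C2-H5 is 2.21 Å long (0.03), B7-C2 is 1.57 Å long (0.94), H5-O5 is 0.98 Å long (0.79).

Where does the transition state lie? The transition state comes at 69% of the stretch of the path in which the bonds change. On the position of that point, the blind forecast that the transition state would be late does not hold: judged by how far the bond changes have come, the transition state is central.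

How high is the climb? The calculation puts it at a barrier of 27.0 kcal/mol in electronic energy above the complex of the two partners at B3LYP-D3(BJ)/def2-SVP in the gas phase. Next to it stands a barrier of 29.7 kcal/mol in electronic energy above the complex of the two partners at ωB97M-V/def2-TZVP//B3LYP-D3(BJ)/def2-SVP in the gas phase. For the height, the blind forecast of 30.0 kcal/mol for the barrier in electronic energy above the complex of the two partners at B3LYP-D3(BJ)/def2-SVP in the gas phase came out 3.0 kcal/mol too high.

Now look again at B7-O8, C2-H5, B7-C2 and H5-O5. 69% into the stretch of the path in which the bonds change, the electronic energy at B3LYP-D3(BJ)/def2-SVP in the gas phase stands at 27.0 kcal/mol above the complex of the two partners; B7-O8 is 1.53 Å long (bond order 0.72), C2-H5 is 1.32 Å long (0.42), B7-C2 is 1.78 Å long (0.60), H5-O5 is 1.30 Å long (0.36). At 69% of that stretch the path is not yet at its end: the energy there lies 42.8 kcal/mol above the minimum at the product end of the path. The calculation gives a reaction energy of -15.8 kcal/mol in electronic energy between the minima at the two ends of the path at B3LYP-D3(BJ)/def2-SVP in the gas phase.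

Do the two bonds to H5 change together or one after the other? Along the path H5-O5 and C2-H5 change together.

Turning to the two bonds at boron, B7-O8 is further along than B7-C2 at the transition state. The blind forecast that B7-O8 would change before B7-C2 along the path has the numbers leaning in its favour: they put B7-O8 ahead, though not by enough on every measure for a firm call. The forecast that the path would run in two stages does not hold: the path has a single stage.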